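`[H]/N=[CH:5]/[C:3](O)=[CH:4]\N`

Question: what does exchanging the amino group on C4 for a methyl group do to the barrier of a hydrogen shift from C5 to C4, and what does each transition state look like?

Read the drawn structures. The amino member is `[H]/N=[CH:5]/[C:3](O)=[CH:4]\N>>N=[C:5]=[C:3](O)[CH2:4]N` and the methyl member is `[H]/N=[CH:5]/[C:3](O)=[CH:4]\C>>C[CH2:4][C:3](O)=[C:5]=N`. In both reactants C5 is the imine carbon and carries H5, C3 carries the hydroxy group, and C4 is the alkene carbon at the other side of C3. C5-H5 breaks and C4-H5 forms. In the drawings C3-C4 drops to a single bond and C3-C5 rises to a double bond. The reacting atoms C3, C4, C5 and H5 form a ring of four atoms at the transition state. The group that varies sits directly on C4, the atom that receives the hydrogen.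

From the structures alone, a forecaster reasoned that the amino lone pair would delocalise through C3 toward the imine nitrogen in the reactant and would stabilise it. It reasoned that this stabilisation would be gone in the product, where C4 would be tetrahedral. At the transition state the forecaster pictured C4 as pyramidalising, and it thought the amino conjugation would be largely given up there. The forecaster thought that a donating nitrogen would not welcome electron density gathering on C4. The methyl group was expected to give up nothing of consequence. The forecaster therefore expected the methyl member to have the lower barrier, with a moderate gap between the two.

For the energies, energies are given in electronic energy at B3LYP-D3/TZVP in the gas phase, unless something else is named, and a barrier is counted from the reactant as the data set optimised it on its own. The energies are the RGD1 data set's own, at B3LYP-D3/TZVP; the set assigned each saddle point to its reaction with a trained classifier and reports no path followed from any of them at a DFT level; bond orders and charges are ours, at B3LYP-D3(BJ)/def2-SVP on the data set's geometries. On the two barriers: the blind forecast that the methyl member would have the lower barrier does not hold: the barrier in electronic energy at B3LYP-D3/TZVP in the gas phase (above the reactant as the data set optimised it on its own) for the methyl member, 74.3 kcal/mol, is higher than that for the amino member, 72.4 kcal/mol. As for the gap, the blind forecast of 4.0 kcal/mol for the gap by which the methyl member would lie below the other, both barriers taken in electronic energy at B3LYP-D3/TZVP in the gas phase (above the reactant as the data set optimised it on its own), came out 5.9 kcal/mol too large. Going from one member to the other, the barrier in electronic energy at B3LYP-D3/TZVP in the gas phase (above the reactant as the data set optimised it on its own) of the amino member lies 1.9 kcal/mol below that of the methyl member.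

Now the transition states. The varied group stands on C4. The bond to ask about next is C4-H5: C4-H5 at the transition state of the amino member, 1.54 Å, is longer than that bond at the transition state of the methyl member, 1.49 Å. Within the amino member, C4-H5 at the transition state of the amino member, 1.54 Å, is longer than C5-H5, 1.39 Å. Within the methyl member, C5-H5 at the transition state of the methyl member, 1.42 Å, is shorter than C4-H5, 1.49 Å.

For how far the bonds have changed, by bond order is meant the Wiberg bond order in the IAO basis, at B3LYP-D3(BJ)/def2-SVP on the data set's geometries. By that count, the two members are about the same in the mean share of their change in bond order that the two forming and breaking bonds have made and the synchronicity, all at the transition state, and the transition state is central in both members.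

What remains is the product side of each step: the reaction energy in electronic energy at B3LYP-D3/TZVP in the gas phase (between the molecules of the two sides, each as the data set optimised it on its own) for the amino member, 17.4 kcal/mol, is higher than that for the methyl member, 14.9 kcal/mol.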